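`CC(=O)N(C)[C:5]1=[CH:1][C@@H:6](C)[S:9](=O)(=O)[CH2:3]1`

Start with what sits around the sulfur. The reactant is a five-membered ring. S9 carries two oxygens and has two carbon neighbours: C6, which bears a methyl group, and the methylene C3. C3 is joined to C5, and C5 carries the amide nitrogen, which also bears a methyl and an acetyl group. C5 is double-bonded to C1, and C1 closes the ring through C6. The step as drawn is `CC(=O)N(C)[C:5]1=[CH:1][C@@H:6](C)[S:9](=O)(=O)[CH2:3]1>>CC(=O)N(C)[C:5](/[CH:1]=[CH:6]\C)=[CH2:3].O=[S:9]=O`. As drawn, from left to right, this step is a cheletropic loss of sulfur dioxide from a 3-sulfolene to a diene. C6-S9 and C3-S9 break, C1-C5 drops to a single bond, and C6-C1 and C5-C3 rise to double bonds.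

The forecaster reasoned that the amide nitrogen on C5 would donate into the growing diene and would lower the barrier a little. The forecaster judged that the methyl on C6 would ease the break at that carbon a little too. The forecaster assumed a usual barrier for extrusions of this kind, and it reasoned that these two groups would trim it. The forecaster pictured two strong carbon-sulfur bonds traded for one extra pi bond and some ring relief, so it expected the step to cost energy. The forecaster also expected the cis methyl in the product to add a small further cost.

Two questions come from the drawing: how high is the climb to the saddle point, and where does the energy end up? What follows is electronic energy at ωB97M-V/def2-TZVP on geometries from B3LYP-D3(BJ)/def2-SVP in the gas phase wherever nothing else is named, with each barrier counted from the reactant at its lowest located minimum. The loss of sulfur dioxide here has a 38.6 kcal/mol barrier in electronic energy above the reactant at its lowest located minimum at ωB97M-V/def2-TZVP//B3LYP-D3(BJ)/def2-SVP in the gas phase. For the height of this climb, the blind forecast of 33.0 kcal/mol for the barrier in electronic energy above the reactant at its lowest located minimum at ωB97M-V/def2-TZVP//B3LYP-D3(BJ)/def2-SVP in the gas phase was 5.6 kcal/mol too low.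

Now keep the structures and change only the method. Keeping the structures of the saddle point and of the minima on both sides as B3LYP-D3(BJ)/def2-SVP gave them, the barrier in electronic energy above the reactant at its lowest located minimum in the gas phase is 23.7 kcal/mol at B3LYP-D3(BJ)/def2-SVP, 26.7 kcal/mol at B3LYP-D3(BJ)/6-31G(d), 35.2 kcal/mol at M06-2X/6-31G(d), 33.6 kcal/mol at ωB97X-D/6-311+G(d,p) and 38.6 kcal/mol at ωB97M-V/def2-TZVP. Begin with the comparison that keeps the functional: set against B3LYP-D3(BJ)/def2-SVP, B3LYP-D3(BJ)/6-31G(d)//B3LYP-D3(BJ)/def2-SVP raises the barrier, counted from the reactant at its lowest located minimum, by 3.0 kcal/mol, both in electronic energy in the gas phase. Moving to another functional, set against B3LYP-D3(BJ)/def2-SVP, M06-2X/6-31G(d)//B3LYP-D3(BJ)/def2-SVP raises the barrier, counted from the reactant at its lowest located minimum, by 11.5 kcal/mol, both in electronic energy in the gas phase. In the third comparison, set against B3LYP-D3(BJ)/def2-SVP, ωB97X-D/6-311+G(d,p)//B3LYP-D3(BJ)/def2-SVP raises the barrier, counted from the reactant at its lowest located minimum, by 9.9 kcal/mol, both in electronic energy in the gas phase.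

The step leads to the diene `C=C(/C=C\C)N(C)C(C)=O` and sulfur dioxide, `O=S=O`. The geometry's own method gives a reaction energy in electronic energy between the minima at the two ends of the path at B3LYP-D3(BJ)/def2-SVP in the gas phase that comes to 3.1 kcal/mol. The path also has a reaction energy in electronic energy between the minima at the two ends of the path at ωB97M-V/def2-TZVP//B3LYP-D3(BJ)/def2-SVP in the gas phase that comes to 17.4 kcal/mol. The two products show a reaction energy in electronic energy between the separate, relaxed molecules of the two sides at ωB97M-V/def2-TZVP//B3LYP-D3(BJ)/def2-SVP in the gas phase that comes to 20.0 kcal/mol. The blind forecast of 13.0 kcal/mol for the reaction energy in electronic energy between the separate, relaxed molecules of the two sides at ωB97M-V/def2-TZVP//B3LYP-D3(BJ)/def2-SVP in the gas phase was 7.0 kcal/mol too low.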